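`O=CN[CH2:4][CH2:2][OH:7]`

Two bonds have to be broken and one made: C4-H4 breaks, O7-C2 breaks, and O7-H4 forms. The reactant `O=CN[CH2:4][CH2:2][OH:7]` carries a hydroxyl group on the methylene carbon C2, and the neighbouring carbon C4, which is attached to the formamide nitrogen, holds the hydrogen H4. When H4 passes from C4 to O7 and O7 leaves C2, water `[OH2:7]` is released, and C2-C4 rises to a double bond in the second product `[O-][CH+]N[CH:4]=[CH2:2]`, where the formyl carbon-oxygen double bond is drawn as a charge-separated single bond, which is only a resonance form. The whole change is written `O=CN[CH2:4][CH2:2][OH:7]>>[O-][CH+]N[CH:4]=[CH2:2].[OH2:7]`. At the saddle point the reacting atoms H4, C4, C2 and O7 form a ring of four atoms. The saddle point and the minima on both sides of it were optimised at B3LYP-D3(BJ)/def2-SVP in the gas phase; every other level enters as a single point on those geometries. How high is the barrier at the level of the geometries? What does each of the other levels give for this saddle point, and how large is the difference from level to level? A convention comes before any energy: unless something else is named, an energy here is an electronic energy at B3LYP-D3(BJ)/def2-SVP in the gas phase, and a barrier is counted from the minimum at the reactant end of the path. To begin, the elimination of water has a 70.3 kcal/mol barrier in electronic energy above the minimum at the reactant end of the path at B3LYP-D3(BJ)/def2-SVP in the gas phase. A single point then yields a 70.6 kcal/mol barrier in electronic energy above the minimum at the reactant end of the path at B3LYP/def2-SVP//B3LYP-D3(BJ)/def2-SVP in the gas phase. The next single point assigns the step a 72.9 kcal/mol barrier in electronic energy above the minimum at the reactant end of the path at M06-2X/def2-TZVP//B3LYP-D3(BJ)/def2-SVP in the gas phase. The fourth entry of the series is a 70.5 kcal/mol barrier in electronic energy above the minimum at the reactant end of the path at ωB97M-V/def2-TZVP//B3LYP-D3(BJ)/def2-SVP in the gas phase.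

The energy between the two ends of the path is the second quantity. For the elimination of water the calculation finds a 12.1 kcal/mol reaction energy in electronic energy between the minima at the two ends of the path at B3LYP-D3(BJ)/def2-SVP in the gas phase. Beside it stands an 11.7 kcal/mol reaction energy in electronic energy between the minima at the two ends of the path at B3LYP/def2-SVP//B3LYP-D3(BJ)/def2-SVP in the gas phase. Then comes a 12.6 kcal/mol reaction energy in electronic energy between the minima at the two ends of the path at M06-2X/def2-TZVP//B3LYP-D3(BJ)/def2-SVP in the gas phase. The series closes with a 12.1 kcal/mol reaction energy in electronic energy between the minima at the two ends of the path at ωB97M-V/def2-TZVP//B3LYP-D3(BJ)/def2-SVP in the gas phase.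

The shifts of the barrier are taken in the same order of levels. At B3LYP-D3(BJ)/def2-SVP, in electronic energy, the D3(BJ) dispersion term moves the barrier, counted from the minimum at the reactant end of the path, by 0.4 kcal/mol, which counts as about the same. Set against B3LYP-D3(BJ)/def2-SVP, M06-2X/def2-TZVP//B3LYP-D3(BJ)/def2-SVP raises the barrier, counted from the minimum at the reactant end of the path, by 2.6 kcal/mol, both in electronic energy in the gas phase. Set against B3LYP-D3(BJ)/def2-SVP, ωB97M-V/def2-TZVP//B3LYP-D3(BJ)/def2-SVP moves the barrier, counted from the minimum at the reactant end of the path, by 0.3 kcal/mol, which counts as about the same, both in electronic energy in the gas phase.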